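Let us start with what the forecaster could see, and what it could not. It had the two structures and the list of bonds that change, and it had no energy, no length and no charge from the calculation. You are in the same position now, so look at the step as drawn: `COC[C:6](=[CH2:1])[CH2:9][O:3][CH-:4][c:5]1ccccc1>>COC[C:6]([CH2:1][C@H:4]([O-:3])[c:5]1ccccc1)=[CH2:9]`.

As drawn, from left to right, this step is a [2,3]-Wittig rearrangement.

What can you read off the drawing? In the reactant, C4 carries the formal negative charge and the phenyl ring, and O3 links it to C9. C9 stands on C6, which also bears the methoxymethyl group and the double bond to the terminal carbon C1. On the product side, C1-C4 forms and C9-O3 breaks. C1-C6 drops to a single bond, C6-C9 rises to a double bond, and O3 ends up as an alkoxide oxygen with the negative charge.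

How high a barrier would you guess? The forecaster reasoned that the phenyl group would delocalize the charge on C4 and settle the reactant, which would raise the barrier. It also reasoned that the anion would still be a strong nucleophile, and it mistook the alkoxide for a good leaving group, though alkoxides are ordinarily poor ones.

And what should the saddle point look like? The forecaster pictured the nucleophilic carbon approaching from a distance. It reasoned that the developing alkoxide would assist the cleavage. The forecaster expected C9-O3 to be stretched past its normal single-bond length but still short of severed. It thought that both bond changes would be partly but not mostly complete. It also thought that the charge passing to oxygen would pull the saddle toward the reactant side, though it expected this pull to stop short of a very early saddle. The forecaster concluded that the transition state should be central.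

Now you can turn to the calculation, and you need its convention for energies: barriers are counted from the minimum at the reactant end of the path; unless something else is named they are given in electronic energy, in the gas phase, at M06-2X/def2-TZVP//B3LYP-D3(BJ)/def2-SVP. So how high is the climb? With the saddle point and the minima on both sides kept as optimised at B3LYP-D3(BJ)/def2-SVP, the barrier in electronic energy above the minimum at the reactant end of the path in the gas phase comes to 3.0 kcal/mol at B3LYP-D3(BJ)/def2-SVP, 2.3 kcal/mol at B3LYP-D3(BJ)/6-31G(d), 6.7 kcal/mol at M06-2X/6-311+G(d,p), 7.1 kcal/mol at M06-2X/6-31G(d) and 7.2 kcal/mol at M06-2X/def2-TZVP. The blind forecast of 17.0 kcal/mol for the barrier in electronic energy above the minimum at the reactant end of the path at M06-2X/def2-TZVP//B3LYP-D3(BJ)/def2-SVP in the gas phase was 9.8 kcal/mol too high. And the other end of the path? There you meet a reaction energy of -26.1 kcal/mol in electronic energy between the minima at the two ends of the path at M06-2X/def2-TZVP//B3LYP-D3(BJ)/def2-SVP in the gas phase.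

Next, look at the geometry of the saddle point, starting with the new carbon-carbon bond. The path ends with C1-C4 at 1.61 Å at the product end of the path, and the optimised saddle point has C1-C4 at 2.85 Å at the transition state. The forecast of 2.30 Å for C1-C4 was 0.55 Å too short.

What about the bond that breaks? The reactant minimum has C9-O3 at 1.46 Å at the reactant end of the path, and the saddle point has C9-O3 at 1.73 Å at the transition state. The forecast of 2.00 Å for C9-O3 was 0.27 Å too long.

For the electronic picture, one convention comes next: the bond orders are of Wiberg's kind, in the IAO basis and the charges are IAO charges, at B3LYP-D3(BJ)/def2-SVP. Where does the charge sit? The reactant has -0.17 e on C4 at the reactant end of the path and -0.39 e on O3. The saddle point has -0.07 e on C4 at the transition state and -0.42 e on O3.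

How far has each bond come? The calculation assigns C1-C4 with a bond order of 0.14 and C9-O3 with a bond order of 0.61. Around them you find C6-C9 with a bond order of 1.19, C1-C6 with a bond order of 1.63 and C4-C5 with a bond order of 1.30. C1-C4 has made 11% of its change in bond order, and C9-O3 has made 33% of its change in bond order. On average the two forming and breaking bonds stand at 22% of their change in bond order. At the transition state, C9-O3 is further along than C1-C4. The blind forecast that the transition state would be central does not hold: this is an early transition state.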